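Notes to self on this step. On the azide `Fc1c(F)c(F)c([N:2]=[N+:5]=[N-:3])c(F)c1F`, N2 is the nitrogen bonded to the aryl ring, a pentafluorophenyl group: fluorine on all five remaining ring carbons, including the two flanking the carbon that holds N2. N5 is the middle nitrogen of the azide chain and N3 is its end, with nothing further attached to N3. The drawing puts a formal plus on N5 and a formal minus on N3. On the other side, `CCN(C)[C:1]#[N:4]` has the cyano group C1 and N4, and C1 is bonded to an amino nitrogen that carries one ethyl and one methyl group. N4 is the bare end of that cyano group. The full step as drawn: `Fc1c(F)c(F)c([N:2]=[N+:5]=[N-:3])c(F)c1F.CCN(C)[C:1]#[N:4]>>CCN(C)[c:1]1[n:2](-c2c(F)c(F)c(F)c(F)c2F)[n:5][n:3][n:4]1`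

The step drawn here, read from left to right, is a 1,3-dipolar cycloaddition of an organic azide to a cyano group.

The product `CCN(C)[c:1]1[n:2](-c2c(F)c(F)c(F)c(F)c2F)[n:5][n:3][n:4]1` is a tetrazole: a five-membered ring of four nitrogens and one carbon, with no formal charges drawn. Going round it: C1, N2, N5, N3, N4, and back to C1. Two bonds form. N2-C1 is a new bond, joining the aryl-bearing nitrogen to the amino-bearing carbon, and this puts the pentafluorophenyl group and the amino group on neighbouring ring atoms. N3-N4 is the other new bond, joining the end nitrogen of the azide to the cyano nitrogen. Between C1 and N4 the left side has a triple bond and the right side has a ring bond. Between N2 and N5, and between N5 and N3, the left side has double bonds and the right side has ring bonds.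

The two levels differ in how the energy is computed, not in the structures: the geometries are those of B3LYP-D3(BJ)/def2-SVP; by reaction energy is meant the difference between the separate, relaxed molecules of the two sides; the comparison is of electronic energies in the gas phase. At B3LYP/def2-SVP this step's reaction energy is -22.9 kcal/mol; at B3LYP-D3(BJ)/def2-SVP it is -31.7 kcal/mol; that is a shift of -8.8 kcal/mol. In this class, with 31 steps counted, the median shift is -6.8 kcal/mol and eight of ten fall between -8.5 kcal/mol and -5.7 kcal/mol; this step is among those counted and lies under that span. With a further step of this class in hand, the class's rule gives that step's reaction energy at B3LYP-D3(BJ)/def2-SVP as the one at B3LYP/def2-SVP less 6.8 kcal/mol, allowing 1.7 kcal/mol, that span's farthest reach from its median; it is the shift's spread that the margin measures: how near either level comes to the true value is another matter. For this step the rule yields -22.9 kcal/mol less 6.8 kcal/mol, that is -29.7 kcal/mol; at B3LYP-D3(BJ)/def2-SVP the calculation gives -31.7 kcal/mol; the difference, 2.0 kcal/mol, is outside the margin; if the 6.8 kcal/mol is left out, the gap comes to 8.8 kcal/mol.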